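The forecaster thought first of a cycloaddition: a three-atom ylide would add across an alkene and close a ring in one kinetic event. The whole reaction is `C/[N+:3]([CH2-:5])=[CH:4]\C#N.CN(C)C(=O)[CH:1]=[CH2:8]>>CN(C)C(=O)[C@H:1]1[CH2:5][N:3](C)[C@@H:4](C#N)[CH2:8]1`. As drawn, N3 bears the positive charge, C5 the negative one, and C4 carries the cyano group. On the other molecule C1 bears the dimethylamide carbonyl and C8 is the free methylene end. C4-C8 forms and C5-C1 forms, and the product is a ring of five atoms.

How high would the barrier be? The forecaster reasoned that the ylide would donate into the alkene. It thought the cyano group would draw charge away from C4 and should make the barrier somewhat greater than for a bare ylide. The forecaster judged that the amide carbonyl would keep the alkene a fair acceptor, and that ylides of this kind should be very reactive in themselves. A positive barrier of no great height was therefore expected.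

Which distances would the saddle point show? The forecaster argued that C8 should be the open, electrophilic end of the alkene, so that its bond to C4 would be the more developed one. The bond from C5 to C1 was expected to trail, since C1 carries the dimethylamide group and was thought to be the less electrophilic position.

Where along the path would the saddle point lie? The forecaster reasoned that the reaction should release much heat over a small barrier, so that both new bonds would still be long and the transition state would come early.

Now to the calculation, beginning with names: partner A is `[CH2-:5]/[N+:3](C)=[CH:4]/C#N`, which bears N3, C4 and C5, and partner B is `[CH2:8]=[CH:1]C(=O)N(C)C`, which bears C1 and C8. The saddle point located has the endo shape, with the amide carbonyl group s-cis to the reacting double bond beside it, and along the path the bonds change in one stage.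

What is the geometry there? For the bond at the methylene end of partner B, the optimised structure has a C4-C8 distance of 2.30 Å at the transition state. The forecast of 2.20 Å for C4-C8 is 0.10 Å shorter than the calculated value and counts as a hit. In the finished ring the same pair of atoms stands at a C4-C8 distance of 1.56 Å at the product end of the path.

The other new bond joins the methylene end of partner A to the carbon next to the carbonyl group. Here the saddle point shows a C5-C1 distance of 2.50 Å at the transition state. On this distance, the forecast of 2.48 Å for C5-C1 is 0.02 Å shorter than the calculated value and counts as a hit. The ring itself has a C5-C1 distance of 1.58 Å at the product end of the path.

How far have the bonds changed in electronic terms? A convention is needed: bond orders are Wiberg bond orders in the IAO basis and charges are IAO charges, at B3LYP-D3(BJ)/def2-SVP. Between the partners the analysis finds a C4-C8 bond order of 0.31 at the transition state and a C5-C1 bond order of 0.22. Within the partners it finds a C8-C1 bond order of 1.58 and a C5-N3 bond order of 1.42. Expressed as progress, the two forming bonds have made 23% of their change in bond order on average, and the calculation assigns a synchronicity of 0.84 at the transition state. Concerning the place of the saddle point on the path, the blind forecast that the transition state would be early holds: the transition state is early.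

Does charge move between the two molecules? By the same analysis, partner A has given up 0.16 e of charge at the transition state, and partner B has taken up 0.16 e of charge at the transition state.

What does the ring closure yield in energy? A second convention comes in at this point: what follows is enthalpy at ωB97M-V/def2-TZVP on geometries from B3LYP-D3(BJ)/def2-SVP in the gas phase wherever nothing else is named, with each barrier counted from the separated molecules. The overall change is a -61.1 kcal/mol reaction energy in enthalpy between the separate, relaxed molecules of the two sides at ωB97M-V/def2-TZVP//B3LYP-D3(BJ)/def2-SVP in the gas phase.

What does it cost to bring the partners into the shapes they have at the saddle point? Bending the ylide takes an electronic distortion energy of partner A of 7.3 kcal/mol at B3LYP-D3(BJ)/def2-SVP in the gas phase, and bending the alkene takes an electronic distortion energy of partner B of 4.4 kcal/mol at B3LYP-D3(BJ)/def2-SVP in the gas phase. Set against the attraction between them, the 7.3 kcal/mol of electronic energy to distort partner A, the 4.4 kcal/mol of electronic energy to distort partner B and the electronic interaction energy of -20.6 kcal/mol between them add up to the barrier of -8.9 kcal/mol in electronic energy above the separated molecules at B3LYP-D3(BJ)/def2-SVP in the gas phase.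

What does a surrounding medium do? In the continuum treatment, going from the gas phase to a conductor-like polarizable continuum model of toluene at B3LYP-D3(BJ)/def2-SVP, in electronic energy, raises the barrier, counted from the separated molecules, by 1.9 kcal/mol. For the second medium, going from the gas phase to a conductor-like polarizable continuum model of acetonitrile at B3LYP-D3(BJ)/def2-SVP, in electronic energy, raises the barrier, counted from the separated molecules, by 3.5 kcal/mol.

How high, finally, is the barrier in enthalpy? With the geometries unchanged, one functional yields a barrier in enthalpy above the separated molecules at ωB97X-D/def2-TZVP//B3LYP-D3(BJ)/def2-SVP in the gas phase that comes to -2.7 kcal/mol. The reference functional of this account yields a barrier in enthalpy above the separated molecules at ωB97M-V/def2-TZVP//B3LYP-D3(BJ)/def2-SVP in the gas phase that comes to -4.4 kcal/mol. The blind forecast of 11.0 kcal/mol for the barrier in enthalpy above the separated molecules at ωB97M-V/def2-TZVP//B3LYP-D3(BJ)/def2-SVP in the gas phase lies 15.4 kcal/mol over the calculated value.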